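In `CC[C:6]#[N+:5][O-:8]` the reacting carbon C6 bears an ethyl group and is joined through N5 to the terminal oxygen O8, which carries no substituent. In `[CH2:9]=[C:4](C)CC` the carbon C4 bears a methyl and an ethyl group, and C9 is a plain methylene end. The product `CCC1=NO[C@@](C)(CC)C1` is a ring of five atoms.

Which bonds must change? C6-C9 forms and O8-C4 forms. C6-N5 drops to a double bond and C9-C4 drops to a single bond.

How high should the climb be? The forecaster reasoned that both new bonds would close in a single passage. It reasoned that the dipole should be very reactive and that the saddle point should come early, so that the electronic barrier should be small. The two alkyl groups on the alkene carbon were expected to add some resistance.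

How much energy should be released? The forecaster argued that two pi bonds would be traded for two sigma bonds, and that the loss of charge separation should help further. It therefore expected a strongly negative reaction energy.

An energy needs its convention: barriers are counted from the separated molecules; unless something else is named they are given in electronic energy, in the gas phase, at ωB97M-V/def2-TZVP//B3LYP-D3(BJ)/def2-SVP. For this saddle point the calculation gives a 13.5 kcal/mol barrier in electronic energy above the separated molecules at ωB97M-V/def2-TZVP//B3LYP-D3(BJ)/def2-SVP in the gas phase. The blind forecast of 12.0 kcal/mol for the barrier in electronic energy above the separated molecules at ωB97M-V/def2-TZVP//B3LYP-D3(BJ)/def2-SVP in the gas phase lies 1.5 kcal/mol under the calculated value and counts as a hit.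

The two sides of the reaction are linked by a reaction energy in electronic energy between the separate, relaxed molecules of the two sides at ωB97M-V/def2-TZVP//B3LYP-D3(BJ)/def2-SVP in the gas phase that comes to -51.6 kcal/mol. On that quantity, the blind forecast of -43.0 kcal/mol for the reaction energy in electronic energy between the separate, relaxed molecules of the two sides at ωB97M-V/def2-TZVP//B3LYP-D3(BJ)/def2-SVP in the gas phase lies 8.6 kcal/mol over the calculated value.

What does the kind of energy do to the barrier? Going from electronic energy to electronic energy with zero-point energy at B3LYP-D3(BJ)/def2-SVP in the gas phase moves the barrier, counted from the separated molecules, by 0.6 kcal/mol, which counts as about the same. Going from electronic energy to enthalpy at B3LYP-D3(BJ)/def2-SVP in the gas phase moves the barrier, counted from the separated molecules, by 0.3 kcal/mol, which counts as about the same. The free energy is another matter: going from electronic energy to free energy (harmonic, 1 atm) at B3LYP-D3(BJ)/def2-SVP in the gas phase raises the barrier, counted from the separated molecules, by 12.6 kcal/mol.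

How are soft vibrations handled? In the treatment after Grimme each vibration's entropy lies between that of a harmonic oscillator and that of a free rotor, closer to the rotor the softer the vibration, while zero-point energy and enthalpy stay harmonic. With it the same saddle point has a 26.9 kcal/mol barrier in free energy (low modes after Grimme, 1 atm) above the separated molecules at ωB97M-V/def2-TZVP//B3LYP-D3(BJ)/def2-SVP in the gas phase. Changing the standard state leaves a 25.0 kcal/mol barrier in free energy (low modes after Grimme, 1 M) above the separated molecules at ωB97M-V/def2-TZVP//B3LYP-D3(BJ)/def2-SVP in the gas phase.

From where is the count taken? The two partners can also form a complex, and from there the computed climb is an 18.6 kcal/mol barrier in electronic energy above the complex of the two partners at ωB97M-V/def2-TZVP//B3LYP-D3(BJ)/def2-SVP in the gas phase.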